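Which bonds must be made here, and which are given up? Read them off the drawing: `Br[C:5]#[N+:4][O-:3].C1C[CH:7]=[C:2](C2OCCO2)C1>>Br[C:5]1=[N:4][O:3][C@H:7]2CCC[C@@:2]12C1OCCO1`. C5-C2 forms, joining the carbon that carries the bromine to the ring carbon that carries the ring with two oxygens. O3-C7 forms, joining the oxygen of the small bromine-bearing molecule to the other carbon of the ring double bond. C2-C7 drops to a single bond. C5-N4, drawn triple on the left, is drawn double on the right, and the bromine stays on C5. In the product C5, N4, O3, C7 and C2 stand in a new five-membered ring, fused to the old five-membered carbon ring. The step drawn here, read from left to right, is a 1,3-dipolar cycloaddition of a nitrile oxide to an alkene.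

What has to be known before any barrier is trusted? Where the structures were found, to begin with. The saddle point and the minima on both sides were optimised at B3LYP-D3(BJ)/def2-SVP, and every other level here is a single point on those geometries. At the saddle point the reacting atoms form a ring of five atoms. Two things stay open. How high is this saddle point above the separated molecules? And how much of that figure belongs to the level at which it is evaluated? Unless something else is named, barriers are counted from the separated molecules and given in electronic energy, in the gas phase, at B3LYP-D3(BJ)/def2-SVP.

A sceptic asks first what a change of level does. Three other levels stand ready, and they are best taken one at a time. From B3LYP-D3(BJ)/def2-SVP to B3LYP/6-31G(d)//B3LYP-D3(BJ)/def2-SVP the barrier, counted from the separated molecules, rises by 7.3 kcal/mol; both barriers are in electronic energy in the gas phase. What does the next level do? From B3LYP-D3(BJ)/def2-SVP to M06-2X/6-31G(d)//B3LYP-D3(BJ)/def2-SVP the barrier, counted from the separated molecules, rises by 4.6 kcal/mol; both barriers are in electronic energy in the gas phase. And the last of the three? From B3LYP-D3(BJ)/def2-SVP to PBE0-D3(BJ)/def2-SVP//B3LYP-D3(BJ)/def2-SVP the barrier, counted from the separated molecules, rises by 1.4 kcal/mol; both barriers are in electronic energy in the gas phase.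

Each shift is a difference between two figures. What are the figures themselves, level by level? The barrier in electronic energy above the separated molecules in the gas phase, always with the saddle point and the minima on both sides as optimised at B3LYP-D3(BJ)/def2-SVP, comes to 3.4 kcal/mol at B3LYP-D3(BJ)/def2-SVP, 10.7 kcal/mol at B3LYP/6-31G(d), 8.0 kcal/mol at M06-2X/6-31G(d) and 4.8 kcal/mol at PBE0-D3(BJ)/def2-SVP.

One more thing has to be asked of these levels: what separates the two ends of the step, the relaxed molecules on the left and the relaxed product on the right? Starting from the level of the geometries, the calculation arrives at a -57.2 kcal/mol reaction energy at B3LYP-D3(BJ)/def2-SVP in the gas phase, in electronic energy, between the separate, relaxed molecules of the two sides. Taking the levels in the same order, next come a -52.4 kcal/mol reaction energy at B3LYP/6-31G(d)//B3LYP-D3(BJ)/def2-SVP in the gas phase, in electronic energy, between the separate, relaxed molecules of the two sides and a -67.8 kcal/mol reaction energy at M06-2X/6-31G(d)//B3LYP-D3(BJ)/def2-SVP in the gas phase, in electronic energy, between the separate, relaxed molecules of the two sides. Then stands a -63.0 kcal/mol reaction energy at PBE0-D3(BJ)/def2-SVP//B3LYP-D3(BJ)/def2-SVP in the gas phase, in electronic energy, between the separate, relaxed molecules of the two sides.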